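The forecaster judged the ring with two conjugated carbonyls to be a strongly activated partner for anything adding to its double bond. The case under discussion is the step drawn as `Cl[C:7]([CH:9]=[CH2:3])=[CH2:2].CS[C:8]1=[CH:1]C(=O)C=CC1=O>>CS[C@@:8]12C(=O)C=CC(=O)[C@@H:1]1[CH2:3][CH:9]=[C:7](Cl)[CH2:2]2`. The step drawn here, read from left to right, is a Diels-Alder reaction. Partner A is `[CH2:3]=[CH:9][C:7](=[CH2:2])Cl`, which bears C2, C3, C7 and C9, and partner B is `CS[C:8]1=[CH:1]C(=O)C=CC1=O`, which bears C1 and C8.

The drawing settles the connectivity. Partner A is a chain of four carbons, running C2, C7, C9, C3, with the chlorine on C7. Partner B is a ring of six carbons with two carbonyl groups, and its methylthio group stands on C8, which is doubly bonded to C1. Two bonds form, C3-C1 and C2-C8. C1-C8 drops to a single bond, as do C3-C9 and C7-C2, while C9-C7 rises to a double bond. The product thus holds a new ring of six atoms that shares the C1-C8 bond with the old ring. The remaining double bond of partner B, between its two carbonyl groups, lies outside the change.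

The forecaster reasoned that C8 would be hard for C2 to approach because it would become a fully substituted carbon. It reasoned as well that sulfur would push electron density through the double bond and that C1 would thereby be the more reactive carbon. The chlorine on C7 was thought to polarize partner A so that C3 would pair naturally with C1. C3-C1 should thus be the shorter of the two at the saddle point, and C2-C8 should trail it. The forecaster argued that the methylthio group would blunt the activation of the ring and that the chlorine would slightly lower the reactivity of partner A. The barrier should then reflect these opposing influences. The forecaster concluded that one bond well formed and the other still long would make a central transition state overall.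

The calculation locates the exo saddle point, in which the reacting atoms form a ring of six atoms, with a single imaginary frequency of 462i cm-1. Its geometry has C3-C1 at 1.94 Å at the transition state. The forecast of 2.15 Å for C3-C1 turned out 0.21 Å too long. The second forming bond appears with C2-C8 at 2.86 Å. The forecast of 2.55 Å for C2-C8 turned out 0.31 Å too short. For scale, the finished ring has C3-C1 at 1.55 Å at the product end of the path and C2-C8 at 1.54 Å.

Lengths alone leave open how far the electrons have moved. Charges are IAO charges and bond orders are Wiberg bond orders in the IAO basis, at B3LYP-D3(BJ)/def2-SVP. The forming bonds carry a C3-C1 bond order of 0.53 at the transition state and a C2-C8 bond order of 0.13. Within partner A, the saddle point shows a C3-C9 bond order of 1.36, a C9-C7 bond order of 1.30 and a C7-C2 bond order of 1.60, and the old double bond of partner B stands at a C1-C8 bond order of 1.30. C3-C1 has covered 53% of the way to its product bond order, and C2-C8 has covered 13% of the way to its product bond order. The two forming bonds have made 33% of their change in bond order on average. The motion across the saddle point is informative as well: of the stretching of the two forming bonds in the imaginary mode, C3-C1 makes up 95%. The blind forecast that the transition state would be central does not hold: the saddle point is early. Along the path the bonds change in one stage, and along the path C2-C8 lags behind C3-C1.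

The charges can be read in pairs. On partner B, the path carries a charge of -0.20 e on C1 at the reactant end of the path and a charge of -0.17 e on C1 at the transition state. The neighbouring site has a charge of -0.13 e on C8 at the reactant end of the path and a charge of -0.18 e on C8 at the transition state. On partner A, the two chain ends show a charge of -0.26 e on C3 at the reactant end of the path and a charge of -0.23 e on C3 at the transition state, then a charge of -0.31 e on C2 at the reactant end of the path and a charge of -0.31 e on C2 at the transition state.

What remains is the energy. What follows is electronic energy with zero-point energy at ωB97M-V/def2-TZVP on geometries from B3LYP-D3(BJ)/def2-SVP in the gas phase, with each barrier counted from the separated molecules, wherever nothing else is named. The cost of reaching this geometry can be split between the partners. The 18.8 kcal/mol of electronic energy to distort partner A, the 12.8 kcal/mol of electronic energy to distort partner B and the electronic interaction energy of -24.6 kcal/mol between them add up to the barrier of 7.0 kcal/mol in electronic energy above the separated molecules at B3LYP-D3(BJ)/def2-SVP in the gas phase. Of the two costs, the electronic distortion energy of partner B at B3LYP-D3(BJ)/def2-SVP in the gas phase, 12.8 kcal/mol, is smaller than that of partner A, 18.8 kcal/mol. The step as a whole comes with a reaction energy of -40.5 kcal/mol at ωB97M-V/def2-TZVP//B3LYP-D3(BJ)/def2-SVP in the gas phase, in electronic energy with zero-point energy, between the separate, relaxed molecules of the two sides. The climb to the saddle point is given by a barrier of 16.2 kcal/mol at ωB97M-V/def2-TZVP//B3LYP-D3(BJ)/def2-SVP in the gas phase, in electronic energy with zero-point energy, above the separated molecules. The blind forecast of 18.0 kcal/mol for the barrier in electronic energy with zero-point energy above the separated molecules at ωB97M-V/def2-TZVP//B3LYP-D3(BJ)/def2-SVP in the gas phase turned out 1.8 kcal/mol too high, which counts as a hit.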